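Here is the problem as it is set. We have the rearrangement `[H]/N=[C:5]1\[O:9][CH:4]1N=C>>[H]/N=[CH:5]\[C:4](N=C)=[O:9]`, and we want to know how high the barrier is and what kind of transition state sits on top of it. On the convention: barriers are counted from the reactant as the data set optimised it on its own; unless something else is named they are given in electronic energy, in the gas phase, at B3LYP-D3/TZVP. The energies are the RGD1 data set's own, at B3LYP-D3/TZVP; the set assigned the saddle point to this reaction with a trained classifier and reports no path followed from it at a DFT level; bond orders and charges are ours, at B3LYP-D3(BJ)/def2-SVP on the data set's geometries.

Let us read the structures. The reactant `[H]/N=[C:5]1\[O:9][CH:4]1N=C` holds a ring of three atoms: C4, C5 and O9. C5 carries an exocyclic imine nitrogen. C4 carries H4 and a second imino nitrogen. In the product `[H]/N=[CH:5]\[C:4](=[O:9])N=C` the ring is gone. Between the two pictures C5-O9 breaks and C4-H4 breaks, C5-H4 forms, and C4-O9 rises to a double bond. The hydrogen sits on one ring carbon in the reactant and on its neighbour in the product, and the reacting atoms H4, C4, C5 and O9 form a ring of four at the saddle point.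

How high should the climb be? The forecaster reasoned that a hydrogen shift coupled to the opening of a small ring would normally be expensive. It reasoned that the exocyclic imine on C5 would make the ring easier to open. The forecaster thought that the nitrogen on C4 could donate into the developing carbonyl carbon, and that the imine on C5 could take up the hydride-like migrant readily. The forecaster concluded that these features should bring the cost down to something moderate.

For this case the calculation gives a barrier of 41.5 kcal/mol in electronic energy at B3LYP-D3/TZVP in the gas phase (above the reactant as the data set optimised it on its own). On the height, the blind forecast of 33.0 kcal/mol for the barrier in electronic energy at B3LYP-D3/TZVP in the gas phase (above the reactant as the data set optimised it on its own) came out 8.5 kcal/mol too low.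

What of the two sides? The calculation gives a reaction energy of -25.9 kcal/mol in electronic energy at B3LYP-D3/TZVP in the gas phase (between the molecules of the two sides, each as the data set optimised it on its own). The way back then faces a 67.4 kcal/mol reverse barrier in electronic energy at B3LYP-D3/TZVP in the gas phase (above the product as the data set optimised it on its own).

Now, where does the hydrogen sit at the saddle point? The forecaster expected the gain in energy to keep the hydrogen transfer early. It expected the old bond to H4 to be only somewhat stretched, and it expected the new one to be still long.

The calculated saddle point shows 1.54 Å for C5-H4 and 1.28 Å for C4-H4 and 2.37 Å for C5-O9 at the transition state. For the new bond, the forecast of 1.42 Å for C5-H4 came out 0.12 Å too short, which counts as a hit. For the old one, the forecast of 1.24 Å for C4-H4 came out 0.04 Å too short, which counts as a hit.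

How far has each bond come? A word on the bookkeeping: the charges are IAO charges and the bond orders are of Wiberg's kind, in the IAO basis, at B3LYP-D3(BJ)/def2-SVP on the data set's geometries. For the ring bond, C5-O9 stands at 82% of its change in bond order at the transition state. For the two bonds to hydrogen, C4-H4 stands at 47% of its change in bond order, and C5-H4 stands at 34% of its change in bond order. We also find C5-O9 is further along than C4-H4 at the transition state, and at the transition state, C5-O9 is further along than C5-H4. The carbonyl in the making shows a C4-O9 bond order of 1.47 at the transition state, and the oxygen carries a charge of -0.56 e on O9. On the whole, the three forming and breaking bonds have made 55% of their change in bond order on average, with a synchronicity of 0.75 at the transition state.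

Answer: a barrier of 41.5 kcal/mol in electronic energy at B3LYP-D3/TZVP in the gas phase (above the reactant as the data set optimised it on its own); a central transition state.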